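Which bonds change between which atoms in this step, and how high is its barrier? In `FC(F)(F)[C:5]1=[C:3](c2ccc(Br)cc2)[C@H:9]2CC[C@@H:6]1[C:1]2=[O:4]>>[O+:4]#[C-:1].FC(F)(F)[C:5]1=[CH:6]CC[CH:9]=[C:3]1c1ccc(Br)cc1`, a trifluoromethyl group sits on C5 and a para-bromophenyl group on C3, the two carbons of the one carbon-carbon double bond of the reactant. The step drawn here, read from left to right, is a cheletropic loss of carbon monoxide from a cyclic ketone to a diene.

The reactant is a bridged bicyclic ketone. Its six-membered ring runs through C5, C3, C9, two methylene carbons and C6, and the carbonyl carbon C1 spans that ring as a one-atom bridge between C9 and C6. C9 and C6 are the bridgeheads. Each bears one hydrogen and is bonded to one carbon of the saturated two-carbon bridge; C6 is also bonded to C5, and C9 to C3. C1 bears nothing beyond O4, C9 and C6.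

Two bonds break: C9-C1 and C6-C1. No new connection between atoms forms anywhere in the step. C1 and O4 leave the ring system as carbon monoxide, drawn with a negative formal charge on C1 and a positive one on O4; C1-O4, a double bond in the ketone, is a triple bond in that product. In the six-membered ring, C9-C3 rises to a double bond, C5-C6 rises to a double bond and C3-C5 drops to a single bond. The diene that remains is a six-membered ring with its two double bonds joined by C3-C5, the two methylene carbons lying between C6 and C9, and one hydrogen each on those two alkene carbons.

On geometries from B3LYP-D3(BJ)/def2-SVP throughout: electronic energies in the gas phase, with barriers from the reactant at its lowest located minimum. 35.4 kcal/mol at B3LYP-D3(BJ)/def2-SVP, 37.8 kcal/mol at ωB97M-V/def2-TZVP: this step's barrier moves by +2.4 kcal/mol between the two. For that change the class's median is +2.5 kcal/mol over 378 steps computed alike; eight of ten lie between +1.2 kcal/mol and +3.4 kcal/mol; this step lies inside that span. Add the class's median to a barrier at B3LYP-D3(BJ)/def2-SVP: in eight of ten or more of these steps the sum lay within 1.3 kcal/mol of the barrier at ωB97M-V/def2-TZVP; on a next step of the class allow for as much. Tried on this step: 37.9 kcal/mol expected, 37.8 kcal/mol found at ωB97M-V/def2-TZVP: off by 0.1 kcal/mol, inside the allowance.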